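`F[C:4]1=[CH:9][CH:7]=[CH:5][C@H:3]1[SiH3:1]>>F[C:4]1([SiH3:1])[CH:9]=[CH:7][CH:5]=[CH:3]1`

`Clc1ccc([C:4]2=[CH:9][CH:7]=[CH:5][C@H:3]2[SiH3:1])cc1>>Clc1ccc([C:4]2([SiH3:1])[CH:3]=[CH:5][CH:7]=[CH:9]2)cc1`

The two reactions drawn here belong to one class: read from left to right, each is a [1,5]-sigmatropic shift of a silyl group around a cyclopentadiene ring.

The single change between the two structures is the group on C4: a fluorine atom in the fluoro member, and in the 4-chlorophenyl member a 4-chlorophenyl group bonded through one ring carbon, with the chlorine on the benzene ring position opposite that carbon. Each reactant is a cyclopentadiene whose five ring carbons are C3, C4, C9, C7 and C5. C3 is the saturated ring carbon; it bears one hydrogen and the silyl group, whose silicon is Si1. The reactant's ring double bonds are C4-C9 and C7-C5. In both members Si1-C4 forms and Si1-C3 breaks. C4-C9 drops to a single bond, and C7-C5 drops to a single bond. C3-C5 rises to a double bond, and C9-C7 rises to a double bond. The varied group stands directly on C4, the atom that gains the bond to silicon, and C4 is the ring neighbour of C3, the atom that loses that bond. Each product is again a cyclopentadiene, now with C4 as its saturated ring carbon, bearing both the silyl group and the varied group, while C3 keeps its one hydrogen as an unsaturated ring carbon.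

The level and the medium stay the same throughout: B3LYP-D3(BJ)/def2-SVP, in the gas phase; no lower barrier is named where the two lie within 1.0 kcal/mol; both kinds of energy rest on the geometries computed at B3LYP-D3(BJ)/def2-SVP, and the harmonic frequencies are computed there too; both members' barriers are counted from the reactant at its lowest located minimum; a free energy here means 298.15 K and an ideal gas at 1 atm for every molecule.

The fluoro member's barrier stands at 19.8 kcal/mol and the 4-chlorophenyl member's at 17.2 kcal/mol in electronic energy, a gap of 2.6 kcal/mol with the 4-chlorophenyl member as the lower.

For the fluoro member the barrier in free energy is 20.1 kcal/mol, for the 4-chlorophenyl member it is 17.4 kcal/mol; between the two lies a gap of 2.7 kcal/mol, the 4-chlorophenyl member being the lower.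

The fluoro member's barrier moves by +0.3 kcal/mol from electronic energy to free energy, the 4-chlorophenyl member's by +0.2 kcal/mol; with its sign, as the 4-chlorophenyl member's barrier less the fluoro member's, the gap reads -2.6 kcal/mol and then -2.7 kcal/mol: a move of 0.1 kcal/mol.

Taking the counted pairs of the class together, 132 pairs of 107 reactions, the sizes of the moves have these medians: 0.5 kcal/mol for a barrier, 0.3 kcal/mol for a gap; for eight of ten gaps the move is 0.6 kcal/mol or less; among the 98 pairs with a called gap in electronic energy the order is the same in free energy for 93, the other way round for none and too close to call for 5; this pair is among those counted.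

With a further pair of the class in view, the gap in electronic energy stands for the gap in free energy, give or take 0.6 kcal/mol in eight cases of ten; a single barrier moves further, though by less than twice as much: 0.5 kcal/mol in the median against 0.3 kcal/mol; none of these numbers says how accurate the harmonic treatment is.

Here the gap moves by 0.1 kcal/mol, which is within the allowance of 0.6 kcal/mol; the 4-chlorophenyl member has the lower barrier in electronic energy and in free energy alike: the order holds.

How often such an estimate holds was counted on some computed cases of the class; for further cases it may hold less often.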